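On seeing `F/[CH:9]=[CH:6]/[CH:4]=[CH2:8].COc1ccccc1[CH:5]=[O:2]>>COc1ccccc1[C@@H:5]1[C@H:9](F)[CH:6]=[CH:4][CH2:8][O:2]1`, the forecaster thought of a sluggish pairing, in which an unactivated aldehyde carbonyl would serve as a poor dienophile. As drawn, from left to right, this step is a hetero-Diels-Alder reaction of a diene with a heterodienophile. Partner A is `[CH2:8]=[CH:4]/[CH:6]=[CH:9]/F`, which bears C4, C6, C8 and C9, and partner B is `COc1ccccc1[CH:5]=[O:2]`, which bears O2 and C5.

The drawing gives the connections. C9 bears the fluorine and C8 is the methylene end of the diene chain. C5 is the aldehyde carbon, joined to the benzene ring that carries the ortho-methoxy group. Two bonds form, C9-C5 and C8-O2, and they close a six-membered ring that contains O2. C6-C4 rises to a double bond, the one double bond of the new ring. C9-C6, C4-C8 and C5-O2 each drop to a single bond.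

The forecaster judged the fluorine on C9 to be weakly deactivating. It also expected that fluorine to get in the way at the carbon that must bond to C5. The ortho-methoxy aryl group should add a further cost at the transition state. Together with the poor dienophile, these features should push the barrier upward.

For the two new bonds, the forecaster expected a strong imbalance. The forecaster reasoned that oxygen would be the more electronegative and less polarizable partner, so C8-O2 should be the less developed bond and should stay long. The forecaster argued that the aldehyde carbon would be the electrophilic centre, so C9-C5 should be the more advanced bond. The forecaster judged that the aryl and fluorine substituents would hold that bond back. Both bonds should remain well over their final lengths, and the diene should be only partly distorted. The forecaster concluded that the transition state would be central.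

The path in the calculation is the endo one, and its reacting atoms form a ring of six. For the energies that now enter, unless something else is named, an energy here is an electronic energy at M06-2X/def2-TZVP on geometries from B3LYP-D3(BJ)/def2-SVP in the gas phase and a barrier is counted from the separated molecules. The climb can be divided into the cost of reshaping each partner and the attraction between the reshaped pair: the 29.6 kcal/mol of electronic energy to distort partner A, the 11.8 kcal/mol of electronic energy to distort partner B and the electronic interaction energy of -20.5 kcal/mol between them add up to the barrier of 20.9 kcal/mol in electronic energy above the separated molecules at B3LYP-D3(BJ)/def2-SVP in the gas phase. The calculation then arrives at a barrier that comes to 26.1 kcal/mol above the separated molecules, in electronic energy at M06-2X/def2-TZVP//B3LYP-D3(BJ)/def2-SVP in the gas phase. The blind forecast of 28.0 kcal/mol for the barrier in electronic energy above the separated molecules at M06-2X/def2-TZVP//B3LYP-D3(BJ)/def2-SVP in the gas phase came out 1.9 kcal/mol too high, which counts as a hit. Across the whole step, the two sides are separated by a -24.4 kcal/mol reaction energy between the separate, relaxed molecules of the two sides, in electronic energy at M06-2X/def2-TZVP//B3LYP-D3(BJ)/def2-SVP in the gas phase.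

Next comes the geometry of the saddle point, one forming bond at a time. The carbon-carbon contact stands at a C9-C5 distance of 2.12 Å at the transition state. The forecast of 2.05 Å for C9-C5 came out 0.07 Å too short, which counts as a hit. The carbon-oxygen contact stands at a C8-O2 distance of 1.90 Å. The forecast of 2.30 Å for C8-O2 came out 0.40 Å too long. The new ring closes with a C9-C5 distance of 1.55 Å at the product end of the path and a C8-O2 distance of 1.41 Å.

A last question concerns the look of the transition state: how far have the bonds travelled between the two ends of the path? For this question, by bond order is meant the Wiberg bond order in the IAO basis, by charge the IAO charge, at B3LYP-D3(BJ)/def2-SVP. The two forming bonds carry a bond order of 0.41 for C9-C5 at the transition state and a bond order of 0.46 for C8-O2. Within the chain of partner A, the calculation has a bond order of 1.46 for C6-C4, a bond order of 1.37 for C9-C6 and a bond order of 1.39 for C4-C8. The carbonyl bond of partner B stands at a bond order of 1.37 for C5-O2. In the same structure, partner A has given up 0.18 e of charge at the transition state, and partner B has taken up 0.18 e of charge at the transition state. The path has a single stage. C8-O2 and C9-C5 are about equally far along at the transition state. The forecast that C9-C5 would be well ahead of C8-O2 does not hold. On average the two forming bonds stand at 45% of their change in bond order at the transition state. The blind forecast that the transition state would be central holds: this is a central transition state.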